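A: Seeing `n1c(ccnc1N[c:9]1[cH:8][c:7](ccc1)C(=O)N)Nc1c2c([nH]c(n2)C)ccc1.[CH3:6]>>n1c(N[C:9]2[C@@H:8]([C:7](=CC=C2)C(=O)N)[CH3:6])nccc1Nc1c2nc([nH]c2ccc1)C`, the forecaster thought of a methyl radical attacking a ring carbon that bears hydrogen. It reasoned that C8 would turn from planar toward tetrahedral as C8-C6 forms. The drawing shows an attack of a small carbon radical on a carbon of a six-membered aromatic ring.

B: What should make that attack easy or hard?

A: The forecaster reasoned that the ring would lose its special stabilisation and that the new sigma bond would compensate. It argued that attack at C8 would place unpaired spin on C7, on C9 and on the ring carbon para to C8.

B: Does that spin find any help?

A: The forecaster expected support from the carboxamide on C7 and from the nitrogen lone pair on C9. That combined support should lower the barrier somewhat compared with plain benzene.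

B: And the two flanking groups?

A: The forecaster judged that the small methyl radical would pay only a little for them, mainly by pressing on the amide. The remote pyrimidine and benzimidazole framework should have little direct effect.

B: How does one get from there to a free energy barrier?

A: The forecaster reasoned from an electronic barrier. Joining two species into one at standard pressure should add a free-energy charge from lost translational and rotational entropy.

B: What about the forming bond?

A: The forecaster pictured an early transition state. C8-C6 should stay long there, well beyond its final length. The stabilised product radical should push the transition state slightly earlier, but the forecaster reasoned that the barrier would require substantial approach.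

B: Now the calculation. What stands behind its numbers?

A: Energies are gas-phase free energy (298 K and 1 atm, Grimme's treatment of low modes), counted from the separated molecules. A neural network potential named OrbMol v2 supplied the coordinates and energies.

B: How high is the step?

A: The calculation assigns it a 16.4 kcal/mol barrier. The blind forecast of 17.5 kcal/mol for the barrier lies 1.1 kcal/mol over the calculated value. The path was followed from one starting conformer.

B: And the balance between the two sides?

A: For that the computation gives a reaction energy of -8.1 kcal/mol between the isolated, relaxed molecules of the two sides.

B: What of the two ring bonds at C8?

A: The computed structures have C9-C8 of length 1.39 Å at the start of the path and C7-C8 at 1.38 Å at the path's start. Next come C9-C8 at 1.42 Å at the saddle and C7-C8 at 1.41 Å in the transition structure. Then come C9-C8 at 1.51 Å in the path's last minimum and C7-C8 at 1.50 Å at the product end of the path.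

B: And the new bond itself?

A: The optimised structures give C8-C6 measuring 1.55 Å at the product end of the path and C8-C6 at 2.24 Å at the saddle point. The guess of 2.30 Å for C8-C6 is 0.06 Å longer than the calculated value. The potential aims to copy ωB97M-V with def2-TZVPD. To match DFT on like steps, the energy of the separated reactants was raised by four tenths of a kcal/mol.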